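`CC(=O)[N-:8][N+:1](C)=[CH2:9].C[CH:7]=[CH2:2]>>CC(=O)[N:8]1[N:1](C)[CH2:9][C@@H:7](C)[CH2:2]1`

`CC(=O)[N-:8][N+:1](C)=[CH2:9].N#C[CH:7]=[CH2:2]>>CC(=O)[N:8]1[N:1](C)[CH2:9][C@@H:7](C#N)[CH2:2]1`

The two reactions shown share their class: either one, taken from left to right as drawn, is a 1,3-dipolar cycloaddition of an azomethine imine to an alkene.

The methyl member and the cyano member differ in one group, the group on C7: a methyl group in the methyl member, a cyano group in the cyano member. The left-hand side of each holds two molecules. One is the same azomethine imine in both, with N1 double-bonded to C9 and bearing the positive formal charge, and N8 bearing the negative one. The other is an alkene with its double bond between C7 and C2: propene in the methyl member, acrylonitrile in the cyano member. The right-hand side of each member is one neutral molecule built on a five-membered ring of two nitrogens and three carbons. Around that ring the atoms run N8, N1, C9, C7, C2. Two bonds are new on this side: C9-C7 forms, and N8-C2 forms. C9-N1 drops to a single bond, C7-C2 drops to a single bond, and the formal charges on N1 and N8 are gone. The changed group sits directly on an atom whose bonds change: on the left-hand side C7 is an alkene carbon, on the right-hand side a ring carbon between C9 and C2.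

A difference of 1.0 kcal/mol or less is too close to call; above that, the lower reaction energy is the more negative or less positive one; gas phase and electronic energy are common to the four reaction energies; for both members the reaction energy is taken between the separate, relaxed molecules of the two sides, right-hand side less left-hand side; at neither level is a structure relaxed again: reactants and products stand as optimised at B3LYP-D3(BJ)/def2-SVP. The reaction energies at B3LYP-D3(BJ)/def2-SVP are -47.2 kcal/mol (the methyl member) and -45.8 kcal/mol (the cyano member); the methyl member's reaction energy is the lower of the two, by 1.4 kcal/mol. At ωB97M-V/def2-TZVP the methyl member shows a reaction energy of -49.0 kcal/mol, the cyano member one of -48.4 kcal/mol, 0.6 kcal/mol from each other: no lower member is named. The difference, the cyano member's reaction energy less the methyl member's, is what a formal exchange would cost or give: the cyano member's reaction forwards together with the methyl member's backwards. The methyl member's reaction energy shifts by -1.8 kcal/mol between B3LYP-D3(BJ)/def2-SVP and ωB97M-V/def2-TZVP; the cyano member's shifts by -2.6 kcal/mol; with its sign, the difference is +1.4 kcal/mol before and +0.6 kcal/mol after the change, 0.8 kcal/mol apart. Within the class (288 counted pairs from 303 reactions), 0.5 kcal/mol is the median size of a difference's change, 2.0 kcal/mol that of a reaction energy's shift; in eight pairs out of ten the change is 1.0 kcal/mol or less; ranking is possible at B3LYP-D3(BJ)/def2-SVP for 200 pairs: at ωB97M-V/def2-TZVP the ranking comes out the same in 180, opposite in none, too close to call in 20; this pair was itself counted for the class. In the case of one more pair from this class, estimate the difference at ωB97M-V/def2-TZVP by the one at B3LYP-D3(BJ)/def2-SVP; eight times out of ten the two lie within 1.0 kcal/mol; of the 200 ranked pairs the ranking survives in 180; for a single reaction energy the median shift is 2.0 kcal/mol: at least twice a difference's 0.5 kcal/mol; the counts compare one setting with the other and give no verdict on either level. The rule, applied to this pair, misses by 0.8 kcal/mol, within the 1.0 kcal/mol allowed; and a ranking is possible at B3LYP-D3(BJ)/def2-SVP (the methyl member lower) but not at ωB97M-V/def2-TZVP.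

How often such an estimate holds was counted on some computed cases of the class; for further cases it may hold less often.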